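How do I read a step like this one, and what margin do I keep on its barrier?

Begin with the groups on the reacting atoms, as the reaction draws them: `C[O:7][C:4](N)(C(N)N)[NH:6][CH2:3]C>>C[O:7][CH2:3]C.[H]/[N:6]=[C:4](\N)C(N)N`. What changes in this step is this: a carbon-oxygen bond forms, a carbon-nitrogen bond breaks, a carbon-oxygen bond breaks and a carbon-nitrogen single bond becomes a double bond; the class of this step holds steps that start from one molecule, taken from two public data sets and computed anew, that share one pattern of such changes with it. Membership goes by the changing bonds and by which of them share an atom, not by what else the molecule bears; the largest member has 10 non-hydrogen atoms.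

The reactant `C[CH2:3][NH:6][C:4](N)([O:7]C)C(N)N` is one open-chain molecule, and its centre is C4, a carbon with no hydrogen on it. C4 carries four groups: the methoxy oxygen O7, the nitrogen N6, a plain amino group and a diaminomethyl group, whose carbon bears two amino groups and one hydrogen. O7 links C4 to a methyl group. N6 bears one hydrogen and links C4 to C3. C3 is the methylene carbon of an ethyl group, bonded to N6, to the methyl end of that group and to two hydrogens. Read along the chain, the four reacting atoms run O7, C4, N6, C3, with O7 three bonds away from C3.

Now the changes between those atoms. C3-O7 forms and joins the two ends of that chain. N6-C3 breaks. C4-O7 breaks. C4-N6 rises to a double bond. At the saddle point, C3, N6, C4 and O7 make up a ring of four atoms.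

Two molecules come out of the one. The first is the ether `C[CH2:3][O:7]C`, ethyl methyl ether, in which O7 now bears C3 and its methyl group. The second is `[H]/[N:6]=[C:4](\N)C(N)N`, in which C4 now bears a double bond to N6 beside its amino and diaminomethyl groups, and N6 bears C4 and one hydrogen.

In this class one molecule passes through the saddle point; level, geometries and harmonic frequencies: B3LYP-D3(BJ)/def2-SVP; an ideal gas, 298.15 K, 1 atm; barriers count from the minimum at the reactant end of the path. A Gibbs free energy of activation adds to the electronic barrier the changes in zero-point energy, thermal enthalpy and, times minus the temperature, entropy. The electronic barrier of this step, 76.5 kcal/mol, becomes 71.7 kcal/mol in free energy: the correction amounts to -4.8 kcal/mol. A lone molecule gives up neither its translation nor much of its rotation on the way up, so the entropy term stays small: -1.5 kcal/mol. The class is counted over 134 steps: their median correction is -2.9 kcal/mol, and four in five of them fall between -4.4 kcal/mol and -1.5 kcal/mol; the step told here lies under that range. With only the electronic barrier of a further step in hand: take off 2.9 kcal/mol, keep 1.5 kcal/mol as margin; at least four of five counted steps lay inside. What the median correction gives here, 73.6 kcal/mol, misses the computed 71.7 kcal/mol by 1.9 kcal/mol: outside the margin. This step's electronic barrier is better taken from ωB97M-V/def2-TZVP, which on the same geometries gives 84.2 kcal/mol.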